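On seeing the structures, the forecaster thought of an elimination in which one carbon gives up two substituents in the same step. The reactant is the epoxide `CC(C)[C@H]1O[C@H]1C`, written with labels as `CC(C)[C@H]1[O:2][C@H:7]1[CH3:8]`. Its ring carbon C7 is bonded to the ring oxygen O2, to the hydrogen H7 and to the methyl carbon C8. The other ring carbon bears an isopropyl group. In the products, `CC(C)[C@@H]1[C-:7]=[O+:2]1` and `[CH4:8]`, C7 keeps only its two ring bonds and is drawn with a negative formal charge beside a positive O2. Three bonds are involved: C7-H7 breaks, C7-C8 breaks, and C8-H7 forms, which gives methane. The reacting atoms C7, H7 and C8 make up a ring of three atoms at the transition state.

The forecaster reasoned that the ring oxygen would stabilise the divalent carbon, but it thought that this help would not make the step cheap. It reasoned that two bonds to C7 are given up while one bond to hydrogen is made in return. The barrier was expected to be set by that cost and by a further cost, since the hydrogen would have to move across to C8 while the bond to the methyl carbon stretches. The isopropyl group was thought to be a spectator. The forecaster pictured a transition state that would look like the products. The methyl carbon should by then have almost left C7, and the hydrogen was expected to stand closer to C8 than to C7. The forecaster argued that bond breaking would run ahead of the relaxation of the ring, and it concluded that the saddle point would lie late.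

The geometry comes before the energy. The calculation starts from C7-H7 at 1.10 Å at the reactant end of the path and C7-C8 at 1.51 Å. At the saddle point it gives C8-H7 at 1.55 Å and C7-H7 at 1.14 Å and C7-C8 at 2.24 Å at the transition state. As to the course of the reaction, the path has a single stage.

How far each bond has changed is a matter of bond orders; by bond order is meant the Wiberg bond order in the IAO basis, by charge the IAO charge, at B3LYP-D3(BJ)/def2-SVP. By this count the calculation finds that C7-C8 has covered 34% of the way to its product bond order at the transition state, and that C7-H7 has covered 21% of the way to its product bond order. For the new bond to hydrogen it finds that C8-H7 has covered 19% of the way to its product bond order. Over the whole set, the three forming and breaking bonds have made 25% of their change in bond order on average. The bond between oxygen and the reacting carbon appears as O2-C7 with a bond order of 1.12.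

For the energy a convention is needed: energies are given in electronic energy at M06-2X/def2-TZVP//B3LYP-D3(BJ)/def2-SVP in the gas phase, unless something else is named, and a barrier is counted from the minimum at the reactant end of the path. The calculation gives a 97.1 kcal/mol barrier in electronic energy above the minimum at the reactant end of the path at M06-2X/def2-TZVP//B3LYP-D3(BJ)/def2-SVP in the gas phase. For the step as a whole it gives a reaction energy of 58.5 kcal/mol in electronic energy between the minima at the two ends of the path at M06-2X/def2-TZVP//B3LYP-D3(BJ)/def2-SVP in the gas phase.

The verdicts can now be taken item by item. On the height of the climb, the blind forecast of 98.0 kcal/mol for the barrier in electronic energy above the minimum at the reactant end of the path at M06-2X/def2-TZVP//B3LYP-D3(BJ)/def2-SVP in the gas phase came out 0.9 kcal/mol too high, which counts as a hit. On the departing methyl group, the blind forecast of 2.25 Å for C7-C8 at the transition state came out 0.01 Å too long, which counts as a hit. On the hydrogen, the forecast of 1.55 Å for C7-H7 came out 0.41 Å too long. On the place of the saddle point along the path, the blind forecast that the transition state would be late does not hold: this is an early transition state.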